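Question: for the step `[H]/N=[C:6](/CN=C)[C:2](=[O:9])[NH2:8]>>[H]/N=[C:6](/CN=C)[O:9][C-:2]=[NH2+:8]`, how high is the barrier, and how does that number move when the level of theory changes?

At the saddle point the reacting atoms C2, C6 and O9 form a ring of three atoms. In the reactant `[H]/N=[C:6](/CN=C)[C:2]([NH2:8])=[O:9]`, the amide carbon C2 is bonded to the imine carbon C6, carries the carbonyl oxygen O9 through a double bond, and holds the amino nitrogen N8. In the product `[H]/N=[C:6](/CN=C)[O:9][C-:2]=[NH2+:8]`, O9 stands between C6 and C2. Reading one structure against the other gives the changes. C6-O9 forms. C2-C6 breaks. C2-O9 drops to a single bond, and C2-N8 rises to a double bond. As drawn, the product carries a negative formal charge on C2 and a positive one on N8, and C2 keeps only two neighbours, O9 and N8. The imine group at C6 and the side chain with its second imine are drawn the same on both sides of the arrow.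

Two things are open. How high does the molecule have to climb to bring O9 across to C6? And how does the answer change when the energies are taken again at the other levels on the same optimised structures?

The convention comes before any energy: what follows is electronic energy at B3LYP-D3(BJ)/def2-SVP in the gas phase wherever nothing else is named, with each barrier counted from the minimum at the reactant end of the path. For the climb at the geometry's own level, the saddle point stands for a barrier in electronic energy above the minimum at the reactant end of the path at B3LYP-D3(BJ)/def2-SVP in the gas phase that comes to 69.8 kcal/mol. The product minimum answers with a reaction energy in electronic energy between the minima at the two ends of the path at B3LYP-D3(BJ)/def2-SVP in the gas phase that comes to 40.9 kcal/mol.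

Next comes the first of the two single-point levels, where the calculation finds a barrier in electronic energy above the minimum at the reactant end of the path at M06-2X/def2-TZVP//B3LYP-D3(BJ)/def2-SVP in the gas phase that comes to 67.7 kcal/mol. As for the shift, set against B3LYP-D3(BJ)/def2-SVP, M06-2X/def2-TZVP//B3LYP-D3(BJ)/def2-SVP lowers the barrier, counted from the minimum at the reactant end of the path, by 2.1 kcal/mol, both in electronic energy in the gas phase. The two minima are then separated by a reaction energy in electronic energy between the minima at the two ends of the path at M06-2X/def2-TZVP//B3LYP-D3(BJ)/def2-SVP in the gas phase that comes to 37.9 kcal/mol.

The remaining level yields a barrier in electronic energy above the minimum at the reactant end of the path at ωB97M-V/def2-TZVP//B3LYP-D3(BJ)/def2-SVP in the gas phase that comes to 68.2 kcal/mol. Between the ends of the path it has a reaction energy in electronic energy between the minima at the two ends of the path at ωB97M-V/def2-TZVP//B3LYP-D3(BJ)/def2-SVP in the gas phase that comes to 38.1 kcal/mol. For the comparison of barriers, set against B3LYP-D3(BJ)/def2-SVP, ωB97M-V/def2-TZVP//B3LYP-D3(BJ)/def2-SVP lowers the barrier, counted from the minimum at the reactant end of the path, by 1.6 kcal/mol, both in electronic energy in the gas phase.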